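The reactant `C[Si](C)(C)[C:1]([N-:5][N+:3]#[C:7]C)=[C:2](C)[CH3:6]` carries a trimethylsilyl group on C1, and C1 is joined by a double bond to C2, which bears two methyl groups; one of these is C6, with H6 among its hydrogens. C1 is also bonded to N5, which has a formal negative charge. N5 is bonded to N3, which has a formal positive charge, and N3 is joined by a triple bond to C7, which bears a methyl group. The product is `C[Si](C)(C)/[C:1](=[N:5]/[N:3]=[CH:7]/C)[C:2](C)=[CH2:6]`. The step drawn here, read from left to right, is a [1,6] shift of hydrogen from a methyl group, cis to the dipole on the far carbon of the vinyl group, to the nitrile carbon of an N-vinyl nitrile imine, giving an azine. This shift is one of two rival steps of this nitrile imine, and this calculation does not show it to beat the other, ring closure to a 4H-pyrazole. The new bond on the product side is C7-H6, and the bond that is gone is C6-H6: H6 passes from C6 to C7. C6-C2 rises to a double bond, C2-C1 drops to a single bond, and C1-N5 rises to a double bond. N3-C7, a triple bond on the reactant side, is a double bond on the product side, and the product carries no formal charges. C7 now bears the former H6 beside its methyl group. C6 is a methylene end with two hydrogens, and C2, with its other methyl group, completes an isopropenyl group on C1. The two levels differ in how the energy is computed, not in the structures: the geometries are those of B3LYP-D3(BJ)/def2-SVP; the energies are electronic, in the gas phase; reaction energies are differences between the reactant and the product, each at its lowest located minimum. From B3LYP-D3(BJ)/def2-SVP to ωB97M-V/def2-TZVP this step's reaction energy goes from -22.2 kcal/mol to -30.2 kcal/mol, a shift of -8.0 kcal/mol. Within the class, over 99 counted steps, shifts run from -8.6 kcal/mol to -5.9 kcal/mol in eight cases of ten, with a median of -7.2 kcal/mol; not among those counted, this step lies inside that span. For a further step of this class, its reaction energy at B3LYP-D3(BJ)/def2-SVP less 7.2 kcal/mol stands for the one at ωB97M-V/def2-TZVP, with a margin of 1.4 kcal/mol (how far that span reaches from its median); such a margin covers the move from one level to the other and says nothing of the error left at the second. This step by the rule: -22.2 kcal/mol less 7.2 kcal/mol comes to -29.4 kcal/mol, where ωB97M-V/def2-TZVP gives -30.2 kcal/mol; the difference, 0.8 kcal/mol, is inside the margin; taken over unchanged, the value at B3LYP-D3(BJ)/def2-SVP would lie 8.0 kcal/mol from the one at ωB97M-V/def2-TZVP.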